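`[CH3:4][OH:9].C[C:7](c1c(F)c(F)c(F)c(F)c1F)=[O:6]>>[CH2:4]=[O:9].C[C@H:7](c1c(F)c(F)c(F)c(F)c1F)[OH:6]`

`[CH3:4][OH:9].C[C:7](c1ccoc1)=[O:6]>>[CH2:4]=[O:9].C[C@@H:7](c1ccoc1)[OH:6]`

As drawn, from left to right, either reaction is an uncatalysed transfer of two hydrogens from an alcohol to a carbonyl group.

The ring on C7 is the single change between the two structures. The pentafluorophenyl member carries a benzene ring with five fluorine atoms on it. The 3-furyl member carries a furan, a five-membered ring with one oxygen, joined to C7 through a ring carbon that is not bonded to that oxygen. The changed group stands directly on C7, an atom that gains a bond, and the rest of each ring lies further off.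

All else is common to the pentafluorophenyl member and the 3-furyl member. The alcohol is methanol: C4 is its carbon, O9 its oxygen, H4 one of the hydrogens on C4, and H9 the hydrogen on O9. The carbonyl partner is a methyl ketone: C7 is the carbonyl carbon, double-bonded to O6, and it bears a methyl group and the ring.

Two bonds form, H4-C7 and H9-O6. Two bonds break, H4-C4 and O9-H9. C4-O9 rises to a double bond, and C7-O6 drops to a single bond.

Methanol ends up as formaldehyde. The ketone ends up as a secondary alcohol, in which C7 bears the former H4, the methyl group, the ring and O6, with the former H9 on O6.

No lower barrier is named where the two lie within 1.0 kcal/mol; both levels are asked on one set of geometries, optimised at B3LYP-D3(BJ)/def2-SVP; both members' barriers are counted from the separated molecules; every barrier below is an electronic energy in the gas phase.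

At B3LYP-D3(BJ)/def2-SVP one finds a barrier of 23.5 kcal/mol for the pentafluorophenyl member and of 26.0 kcal/mol for the 3-furyl member: the two lie 2.5 kcal/mol apart, and the pentafluorophenyl member has the lower barrier.

The pentafluorophenyl member comes to a barrier of 28.7 kcal/mol at B3LYP-D3(BJ)/def2-TZVP, the 3-furyl member to one of 30.9 kcal/mol, a gap of 2.2 kcal/mol with the pentafluorophenyl member as the lower.

Between B3LYP-D3(BJ)/def2-SVP and B3LYP-D3(BJ)/def2-TZVP the two barriers move by +5.2 kcal/mol (the pentafluorophenyl member) and +4.9 kcal/mol (the 3-furyl member); the gap between the two, counted as the 3-furyl member's barrier less the pentafluorophenyl member's, changes from +2.5 kcal/mol to +2.2 kcal/mol, by 0.3 kcal/mol.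

Over 250 counted pairs, made of 226 reactions of this class, barriers move by 5.5 kcal/mol in the median, gaps by 0.4 kcal/mol, each taken without its sign; in eight of ten pairs the gap moves by 0.8 kcal/mol at most; where the gap is called at B3LYP-D3(BJ)/def2-SVP, in 136 pairs, the order holds at B3LYP-D3(BJ)/def2-TZVP in 104, turns in none and is too close to call in 32; this pair is among those counted.

Where a further pair of the class comes in, the gap at B3LYP-D3(BJ)/def2-SVP carries over to B3LYP-D3(BJ)/def2-TZVP as it is, within 0.8 kcal/mol in eight cases of ten; a single barrier is another matter: its median move, 5.5 kcal/mol, is at least twice the gap's, 0.4 kcal/mol; none of these numbers says how accurate either level is.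

With 0.3 kcal/mol, the move of this pair's gap lies within the 0.8 kcal/mol that eight of ten keep; the order of the two holds, with the pentafluorophenyl member the lower at B3LYP-D3(BJ)/def2-SVP as at B3LYP-D3(BJ)/def2-TZVP.

How often such an estimate holds was counted on some computed cases of the class; for further cases it may hold less often.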